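Exam question: follow the reaction `C[C@:5](O)([CH2:8][O:2]O)[C@@H:7](C)O>>C[C@:5](O)([O:2]O)[CH2:8][C@@H:7](C)O` along its path, from the reactant end to the product end, and state where the transition state lies and in what sequence the bonds change.

Answer: the bonds change in a ring of four atoms, C5, C7, C8 and O2. In the reactant, C5 carries a methyl group, a hydroxyl group, C7 and C8. C7 carries a methyl group, a hydroxyl group and a hydrogen. C8 is a methylene carbon, and through O2 it bears the hydroperoxy group. In the product the hydroperoxy group stands on C5, and C8 is the methylene carbon between C5 and C7. Reading the two sides against each other gives four bond changes. C5-C7 breaks. C8-O2 breaks. C7-C8 forms. C5-O2 forms. C5 and C8 are bonded on both sides of the arrow. The fragment that moves from C5 to C8 is C7 with its methyl and hydroxyl groups, and the group that moves from C8 to C5 is the hydroperoxy group. The two exchange places across that link.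

Two conventions come next. Throughout, energies are given in electronic energy at B3LYP-D3(BJ)/def2-SVP in the gas phase, unless something else is named, and a barrier is counted from the minimum at the reactant end of the path. In the same way, by bond order is meant the Wiberg bond order in the IAO basis.

Looking at the four bonds of the ring, 3% into the stretch of the path in which the bonds change, the electronic energy at B3LYP-D3(BJ)/def2-SVP in the gas phase stands at 27.2 kcal/mol above the minimum at the reactant end of the path; C7-C8 is 2.48 Å long (bond order 0.02), C5-O2 is 2.49 Å long (0.03), C5-C7 is 1.93 Å long (0.77), C8-O2 is 1.46 Å long (0.92).

Where does the transition state lie? The transition state lies at 40% of the stretch of the path in which the bonds change. How high is that point? The calculation gives a barrier in electronic energy above the minimum at the reactant end of the path at B3LYP-D3(BJ)/def2-SVP in the gas phase that comes to 81.2 kcal/mol. Beside it stands a barrier in electronic energy above the minimum at the reactant end of the path at ωB97M-V/def2-TZVP//B3LYP-D3(BJ)/def2-SVP in the gas phase that comes to 88.2 kcal/mol.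

How far have the bond changes come there? Judged by how far the bond changes have come at the transition state, 49% on average (under 40% early, over 60% late), the transition state is central; the per cent of the stretch says where it lies on the way, which is another measure. How do C5-C7 and C8-O2, the two bonds that break, stand to each other at the transition state? At the transition state, C5-C7 and C8-O2 are about equally far along. And the two bonds that form, C7-C8 and C5-O2? C7-C8 is further along than C5-O2 at the transition state.

Do the four bonds change together or one after the other? Along the path C5-C7 changes before C5-O2, and along the path C5-O2 lags behind C8-O2. Across all of this, the path has a single stage.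

The atoms to look at next are C5 and O2: 52% into the stretch of the path in which the bonds change, the electronic energy at B3LYP-D3(BJ)/def2-SVP in the gas phase stands at 72.1 kcal/mol above the minimum at the reactant end of the path; C7-C8 is 1.92 Å long (bond order 0.68), C5-O2 is 2.35 Å long (0.28), C5-C7 is 2.43 Å long (0.07), C8-O2 is 2.21 Å long (0.09).

The point at 52% of that stretch is not the path's end: its energy stands 81.7 kcal/mol above the minimum at the product end of the path. The step comes out with a -9.6 kcal/mol reaction energy in electronic energy between the minima at the two ends of the path at B3LYP-D3(BJ)/def2-SVP in the gas phase.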